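To get from left to right in `CC(=O)[N:9]=[S@:3](c1ccccc1)[CH2:7][CH:1]=[CH2:4]>>CC(=O)[N:9]([CH2:4][CH:1]=[CH2:7])[S:3]c1ccccc1`, C4-N9 has to be made and C7-S3 has to be broken. As drawn, from left to right, this step is a [2,3] rearrangement of an allyl sulfilimine to an N-allyl sulfenamide.

Read the two sides atom by atom. On the left, S3 carries the phenyl ring, the nitrogen N9 and an allyl chain, which is tied to sulfur through C7 and ends in the double bond between C1 and C4. N9 carries the acetyl group. On the right, the phenyl ring is still on S3 and S3 is still on N9, but the chain now hangs from N9 through C4, the carbon at its other end. Sulfur gives up one carbon and nitrogen takes one on. S3-N9 and C4-C1 each drop to a single bond and C1-C7 rises to a double bond, so C7 finishes as a methylene end.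

The saddle point and the minima on both sides were optimised at B3LYP-D3(BJ)/def2-SVP, and each other level named below is a single point on those same structures. How high is the barrier for this step, and how much does that number differ from level to level? How much energy lies between the two sides? The level is B3LYP-D3(BJ)/def2-SVP in the gas phase and the energies are given in electronic energy, unless something else is named; a barrier is counted from the reactant at its lowest located minimum.

The three other levels all use one basis set, a different one from that of the geometries. To begin, going from B3LYP-D3(BJ)/def2-SVP to B3LYP/6-31G(d)//B3LYP-D3(BJ)/def2-SVP, in electronic energy in the gas phase, raises the barrier, counted from the reactant at its lowest located minimum, by 1.6 kcal/mol (this shift includes the effect of dropping the dispersion correction). The next level adds a dispersion term to that one. Here, going from B3LYP-D3(BJ)/def2-SVP to B3LYP-D3(BJ)/6-31G(d)//B3LYP-D3(BJ)/def2-SVP, in electronic energy in the gas phase, moves the barrier, counted from the reactant at its lowest located minimum, by 0.6 kcal/mol, which counts as about the same. The last level swaps the functional. For this one, going from B3LYP-D3(BJ)/def2-SVP to M06-2X/6-31G(d)//B3LYP-D3(BJ)/def2-SVP, in electronic energy in the gas phase, raises the barrier, counted from the reactant at its lowest located minimum, by 5.9 kcal/mol.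

Those are the differences. The barriers themselves come next, level by level. Keeping the structures of the saddle point and of the minima on both sides as B3LYP-D3(BJ)/def2-SVP gave them, the barrier in electronic energy above the reactant at its lowest located minimum in the gas phase is 12.2 kcal/mol at B3LYP-D3(BJ)/def2-SVP, 13.8 kcal/mol at B3LYP/6-31G(d), 12.8 kcal/mol at B3LYP-D3(BJ)/6-31G(d) and 18.1 kcal/mol at M06-2X/6-31G(d).

Now the two sides of the step, product against reactant. The calculation arrives at a reaction energy in electronic energy between the separate, relaxed molecules of the two sides at B3LYP-D3(BJ)/def2-SVP in the gas phase that comes to -29.4 kcal/mol. Beside it stands a reaction energy in electronic energy between the separate, relaxed molecules of the two sides at B3LYP/6-31G(d)//B3LYP-D3(BJ)/def2-SVP in the gas phase that comes to -27.8 kcal/mol. Next comes a reaction energy in electronic energy between the separate, relaxed molecules of the two sides at B3LYP-D3(BJ)/6-31G(d)//B3LYP-D3(BJ)/def2-SVP in the gas phase that comes to -26.3 kcal/mol. The last entry is a reaction energy in electronic energy between the separate, relaxed molecules of the two sides at M06-2X/6-31G(d)//B3LYP-D3(BJ)/def2-SVP in the gas phase that comes to -29.3 kcal/mol. Outside that comparison, ωB97M-V/def2-TZVP, which benchmarks usually find more accurate, gives this step a barrier of 22.2 kcal/mol and a reaction energy of -23.1 kcal/mol on the same geometries.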